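`COC(=O)CC[CH2:5][C:3](=O)[N:2]=[N+:1]=[N-:8]`

Let us look at what is on the board. C3 is a carbonyl carbon, and besides its oxygen it carries two neighbours: N2, the azide nitrogen bonded to carbon, and C5, a methylene carbon. C5 is one of three methylene groups in a chain that runs out to a methyl ester. As drawn, we have `COC(=O)CC[CH2:5][C:3](=O)[N:2]=[N+:1]=[N-:8]>>COC(=O)CC[CH2:5][N:2]=[C:3]=O.[N:1]#[N:8]`.

As drawn, from left to right, this step is a Curtius rearrangement.

We read the changes off the two sides. C5-N2 forms and C5-C3 breaks, so C5 ends up on nitrogen. N2-N1 breaks, and N1 and N8 leave as dinitrogen. C3-N2 rises to a double bond, which gives the isocyanate.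

How high should the climb be? The forecaster reasoned that the ester group is too remote to take part. It expected a barrier like that of a simple alkyl acyl azide. The forecaster argued that a primary alkyl carbon cannot stabilise a partial positive charge, so it should migrate less readily than aryl or branched alkyl groups. The forecaster expected the new dinitrogen triple bond to dominate the reaction energy. It reasoned that the strong carbon-nitrogen double bond of the isocyanate should more than repay the lost carbon-carbon single bond. It expected the step to run downhill.

Now for energies. What follows is electronic energy at ωB97M-V/def2-TZVP on geometries from B3LYP-D3(BJ)/def2-SVP in the gas phase wherever nothing else is named, with each barrier counted from the reactant at its lowest located minimum. The calculation gives the step a 28.0 kcal/mol barrier in electronic energy above the reactant at its lowest located minimum at ωB97M-V/def2-TZVP//B3LYP-D3(BJ)/def2-SVP in the gas phase. The blind forecast of 28.0 kcal/mol for the barrier in electronic energy above the reactant at its lowest located minimum at ωB97M-V/def2-TZVP//B3LYP-D3(BJ)/def2-SVP in the gas phase is exactly the calculated value and counts as a hit.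

We walk through the kinds of energy on this one saddle point. Next on the board goes a 25.2 kcal/mol barrier in electronic energy with zero-point energy above the reactant at its lowest located minimum at ωB97M-V/def2-TZVP//B3LYP-D3(BJ)/def2-SVP in the gas phase. Beside it we write a 25.6 kcal/mol barrier in enthalpy above the reactant at its lowest located minimum at ωB97M-V/def2-TZVP//B3LYP-D3(BJ)/def2-SVP in the gas phase. Then comes a 25.1 kcal/mol barrier in free energy (harmonic, 1 atm) above the reactant at its lowest located minimum at ωB97M-V/def2-TZVP//B3LYP-D3(BJ)/def2-SVP in the gas phase. The next entry is a 25.1 kcal/mol barrier in free energy (harmonic, 1 M) above the reactant at its lowest located minimum at ωB97M-V/def2-TZVP//B3LYP-D3(BJ)/def2-SVP in the gas phase.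

The treatment of low modes after Grimme gives each vibration an entropy between that of a harmonic oscillator and that of a free rotor, closer to the rotor the softer the vibration, while zero-point energy and enthalpy stay harmonic. With it we have a 25.0 kcal/mol barrier in free energy (low modes after Grimme, 1 atm) above the reactant at its lowest located minimum at ωB97M-V/def2-TZVP//B3LYP-D3(BJ)/def2-SVP in the gas phase. The last entry of this column is a 25.0 kcal/mol barrier in free energy (low modes after Grimme, 1 M) above the reactant at its lowest located minimum at ωB97M-V/def2-TZVP//B3LYP-D3(BJ)/def2-SVP in the gas phase.

Now we keep the geometries and change the method. Keeping the structures of the saddle point and of the minima on both sides as B3LYP-D3(BJ)/def2-SVP gave them, the barrier in electronic energy above the reactant at its lowest located minimum in the gas phase is 36.0 kcal/mol at B3LYP-D3(BJ)/def2-SVP, 30.8 kcal/mol at B3LYP-D3(BJ)/def2-TZVP, 41.6 kcal/mol at PBE0-D3(BJ)/def2-SVP, 32.4 kcal/mol at ωB97X-D/6-311+G(d,p) and 28.0 kcal/mol at ωB97M-V/def2-TZVP. Read along the row, in electronic energy in the gas phase, the change from B3LYP-D3(BJ)/def2-SVP to B3LYP-D3(BJ)/def2-TZVP//B3LYP-D3(BJ)/def2-SVP lowers the barrier, counted from the reactant at its lowest located minimum, by 5.3 kcal/mol. Then, in electronic energy in the gas phase, the change from B3LYP-D3(BJ)/def2-SVP to PBE0-D3(BJ)/def2-SVP//B3LYP-D3(BJ)/def2-SVP raises the barrier, counted from the reactant at its lowest located minimum, by 5.5 kcal/mol. And in electronic energy in the gas phase, the change from B3LYP-D3(BJ)/def2-SVP to ωB97X-D/6-311+G(d,p)//B3LYP-D3(BJ)/def2-SVP lowers the barrier, counted from the reactant at its lowest located minimum, by 3.7 kcal/mol.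

Where does the step lead? The calculation finds a -55.2 kcal/mol reaction energy in electronic energy between the minima at the two ends of the path at ωB97M-V/def2-TZVP//B3LYP-D3(BJ)/def2-SVP in the gas phase. Beside it on the board stands a -47.6 kcal/mol reaction energy in electronic energy between the minima at the two ends of the path at B3LYP-D3(BJ)/def2-SVP in the gas phase. The final entry is a -51.0 kcal/mol reaction energy in electronic energy between the separate, relaxed molecules of the two sides at ωB97M-V/def2-TZVP//B3LYP-D3(BJ)/def2-SVP in the gas phase. The blind forecast of -45.0 kcal/mol for the reaction energy in electronic energy between the separate, relaxed molecules of the two sides at ωB97M-V/def2-TZVP//B3LYP-D3(BJ)/def2-SVP in the gas phase lies 6.0 kcal/mol over the calculated value.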